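The step as drawn is `C[C:4]([O:1][CH2:6][C:7](c1ccc(C(F)(F)F)cc1)=[CH2:9])=[S:3]>>C[C:4](=[O:1])[S:3][CH2:9][C:7](c1ccc(C(F)(F)F)cc1)=[CH2:6]`. C4 carries a methyl group and a double bond to S3, and its single bond to O1 leads on to the methylene carbon C6. C6 is joined to C7, which bears a benzene ring with a trifluoromethyl group at the para position and a double bond to the terminal methylene carbon C9. As drawn, from left to right, this step is a concerted [3,3] rearrangement of an O-allylic thiono compound to the S-allylic thiolo compound. S3-C9 forms and O1-C6 breaks. C4-O1 rises to a double bond and C6-C7 rises to a double bond. S3-C4 drops to a single bond and C7-C9 drops to a single bond. At the transition state the reacting atoms O1, C4, S3, C9, C7 and C6 form a ring of six atoms in a chair.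

The forecaster reasoned that a carbon-oxygen double bond was much stronger relative to its single bond than a carbon-sulfur double bond. The forecaster expected the exchange to be strongly exothermic. The forecaster reasoned that the breaking carbon-oxygen bond was weak. Large, polarizable sulfur should lessen the cost of the new sulfur-carbon bond. The forecaster pictured a polarized transition state that the electron-poor aryl group would stabilize only weakly. The forecaster concluded that the barrier would lie beneath that of the oxygen analogue.

For the height of the saddle point, energies are given in electronic energy at ωB97M-V/def2-TZVP//B3LYP-D3(BJ)/def2-SVP in the gas phase, unless something else is named, and a barrier is counted from the reactant at its lowest located minimum. The calculation arrives at a barrier in electronic energy above the reactant at its lowest located minimum at ωB97M-V/def2-TZVP//B3LYP-D3(BJ)/def2-SVP in the gas phase that comes to 33.6 kcal/mol. The blind forecast of 24.0 kcal/mol for the barrier in electronic energy above the reactant at its lowest located minimum at ωB97M-V/def2-TZVP//B3LYP-D3(BJ)/def2-SVP in the gas phase came out 9.6 kcal/mol too low.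

This bare figure is the start of a series of kinds of energy. Zero-point energy is the vibrational energy that a molecule keeps even in its lowest vibrational state. With that term included, the step has a barrier in electronic energy with zero-point energy above the reactant at its lowest located minimum at ωB97M-V/def2-TZVP//B3LYP-D3(BJ)/def2-SVP in the gas phase that comes to 31.7 kcal/mol. Thermal terms then bring a barrier in enthalpy above the reactant at its lowest located minimum at ωB97M-V/def2-TZVP//B3LYP-D3(BJ)/def2-SVP in the gas phase that comes to 31.6 kcal/mol. Next comes a barrier in free energy (harmonic, 1 atm) above the reactant at its lowest located minimum at ωB97M-V/def2-TZVP//B3LYP-D3(BJ)/def2-SVP in the gas phase that comes to 32.0 kcal/mol. The treatment of low modes gives a barrier in free energy (low modes after Grimme, 1 atm) above the reactant at its lowest located minimum at ωB97M-V/def2-TZVP//B3LYP-D3(BJ)/def2-SVP in the gas phase that comes to 31.9 kcal/mol. A change of standard state gives a barrier in free energy (harmonic, 1 M) above the reactant at its lowest located minimum at ωB97M-V/def2-TZVP//B3LYP-D3(BJ)/def2-SVP in the gas phase that comes to 32.0 kcal/mol and a barrier in free energy (low modes after Grimme, 1 M) above the reactant at its lowest located minimum at ωB97M-V/def2-TZVP//B3LYP-D3(BJ)/def2-SVP in the gas phase that comes to 31.9 kcal/mol.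

The geometries can also stay fixed while the method changes. With the saddle point and the minima on both sides kept as optimised at B3LYP-D3(BJ)/def2-SVP, the barrier in electronic energy above the reactant at its lowest located minimum in the gas phase comes to 29.5 kcal/mol at B3LYP-D3(BJ)/def2-SVP, 27.9 kcal/mol at B3LYP-D3(BJ)/def2-TZVP, 34.6 kcal/mol at M06-2X/6-31G(d) and 33.6 kcal/mol at ωB97M-V/def2-TZVP. Set against B3LYP-D3(BJ)/def2-SVP, B3LYP-D3(BJ)/def2-TZVP//B3LYP-D3(BJ)/def2-SVP lowers the barrier, counted from the reactant at its lowest located minimum, by 1.6 kcal/mol, both in electronic energy in the gas phase. Set against B3LYP-D3(BJ)/def2-SVP, M06-2X/6-31G(d)//B3LYP-D3(BJ)/def2-SVP raises the barrier, counted from the reactant at its lowest located minimum, by 5.1 kcal/mol, both in electronic energy in the gas phase.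

Solvent comes in last. Going from the gas phase to a conductor-like polarizable continuum model of acetonitrile at B3LYP-D3(BJ)/def2-SVP, in electronic energy, lowers the barrier, counted from the reactant at its lowest located minimum, by 2.4 kcal/mol, and going from the gas phase to the SMD (solvation model based on density) continuum model of acetonitrile at B3LYP-D3(BJ)/def2-SVP, in electronic energy, lowers the barrier, counted from the reactant at its lowest located minimum, by 2.3 kcal/mol. The second solvent is treated with the same pair of models. Going from the gas phase to a conductor-like polarizable continuum model of toluene at B3LYP-D3(BJ)/def2-SVP, in electronic energy, lowers the barrier, counted from the reactant at its lowest located minimum, by 1.2 kcal/mol, and going from the gas phase to the SMD (solvation model based on density) continuum model of toluene at B3LYP-D3(BJ)/def2-SVP, in electronic energy, moves the barrier, counted from the reactant at its lowest located minimum, by 0.9 kcal/mol, which counts as about the same.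

The path ends at the product `C=C(CSC(C)=O)c1ccc(C(F)(F)F)cc1`. The step has a reaction energy of -13.7 kcal/mol in electronic energy between the minima at the two ends of the path at ωB97M-V/def2-TZVP//B3LYP-D3(BJ)/def2-SVP in the gas phase. The separate molecules give a reaction energy of -13.8 kcal/mol in electronic energy between the separate, relaxed molecules of the two sides at ωB97M-V/def2-TZVP//B3LYP-D3(BJ)/def2-SVP in the gas phase. The geometry method gives a reaction energy of -11.7 kcal/mol in electronic energy between the minima at the two ends of the path at B3LYP-D3(BJ)/def2-SVP in the gas phase. The blind forecast of -17.0 kcal/mol for the reaction energy in electronic energy between the separate, relaxed molecules of the two sides at ωB97M-V/def2-TZVP//B3LYP-D3(BJ)/def2-SVP in the gas phase came out 3.2 kcal/mol too low.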